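The forecaster could see the drawn structures, the list of bonds that change, and the level and medium asked for; no energy, length or bond order of the calculation was available to it. The reactant is `COCN(N)O`, written with labels as `N[N:7](O)[CH2:3][O:1][CH3:2]`. A methyl carbon, C2, is bonded to the ether oxygen O1; O1 is bonded to the methylene carbon C3; C3 is bonded to the nitrogen N7, which also carries an amino group and a hydroxyl group. The products are `[CH2:3]=[O:1]` and `[CH3:2][N:7](N)O`. To get from one side to the other, C2-O1 breaks, C2-N7 forms, C3-N7 breaks, and C3-O1 rises to a double bond. The reacting atoms C2, O1, C3 and N7 form a ring of four atoms at the transition state, and no further molecule takes part.

From these structures the forecaster reasoned that a methyl group passing between two heteroatoms inside so small a ring would be badly placed. It reasoned that the migrating carbon would have to be bound to oxygen and nitrogen at once, and that the incoming nitrogen lone pair could not line up with the departing oxygen. The forecaster thought that the amino and hydroxyl groups on the nitrogen would support developing positive character there, and that the released fragments would be stable molecules. These helps were expected to ease the climb somewhat, but the forecaster judged that the unfavourable geometry of the methyl transfer would decide the matter, so the barrier should be very high. For the geometry, the forecaster pictured both partial bonds to the migrating carbon as long and alike. The breaking bond to oxygen was expected to be the shorter of the two, because the forecaster thought the bond to nitrogen intrinsically longer and not yet far formed. The forecaster reasoned that breaking and forming at the methyl carbon would be almost balanced, and that the cleavage at the methylene carbon would be only part way along, so the saddle point should lie centrally between the two ends.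

The geometry comes before the energy. The path starts from C2-O1 at 1.41 Å at the reactant end of the path, and the optimised saddle point has C2-O1 at 2.15 Å at the transition state. On this breaking bond, the forecast of 1.95 Å for C2-O1 is 0.20 Å shorter than the calculated value. The new bond to nitrogen appears there as C2-N7 at 2.12 Å, on its way to C2-N7 at 1.45 Å at the product end of the path. The blind forecast of 2.10 Å for C2-N7 at the transition state is 0.02 Å shorter than the calculated value and counts as a hit. The third bond of the ring begins as C3-N7 at 1.46 Å at the reactant end of the path and is found as C3-N7 at 1.50 Å at the transition state.

The height of the saddle point is the next question, and a convention is needed for it: what follows is electronic energy at ωB97M-V/def2-TZVP on geometries from B3LYP-D3(BJ)/def2-SVP in the gas phase wherever nothing else is named, with each barrier counted from the minimum at the reactant end of the path. The climb comes out as a 70.8 kcal/mol barrier in electronic energy above the minimum at the reactant end of the path at ωB97M-V/def2-TZVP//B3LYP-D3(BJ)/def2-SVP in the gas phase. Set against that number, the blind forecast of 60.0 kcal/mol for the barrier in electronic energy above the minimum at the reactant end of the path at ωB97M-V/def2-TZVP//B3LYP-D3(BJ)/def2-SVP in the gas phase lies 10.8 kcal/mol under the calculated value. The two ends of the path are separated by a 1.6 kcal/mol reaction energy in electronic energy between the minima at the two ends of the path at ωB97M-V/def2-TZVP//B3LYP-D3(BJ)/def2-SVP in the gas phase.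

What remains is how far each bond has come at the top. For this, charges are IAO charges and bond orders are Wiberg bond orders in the IAO basis, at B3LYP-D3(BJ)/def2-SVP. At the methyl carbon, C2-O1 has covered 59% of the way to its product bond order at the transition state, and C2-N7 has covered 42% of the way to its product bond order. At the methylene carbon, C3-N7 has covered 12% of the way to its product bond order. In the computed bond orders, at the transition state, C2-O1 is further along than C3-N7, and C2-N7 is further along than C3-N7 at the transition state. The carbonyl in the making shows a C3-O1 bond order of 1.15 at the transition state. The spread among the bonds is expressed by a synchronicity of 0.66 at the transition state, and on average the three forming and breaking bonds stand at 38% of their change in bond order at the transition state. As to where the saddle point lies along the path, the blind forecast that the transition state would be central does not hold: the saddle point is early.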